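A methyl group and a propanoyl group sit next to the reacting atoms in `CCC(=O)[C:4]1=[CH:5][CH:8]=[C:7](C)[CH2:1][S:9](=O)(=O)[CH2:2]1>>CCC(=O)[C:4](/[CH:5]=[CH:8]\[C:7](C)=[CH2:1])=[CH2:2].O=[S:9]=O`.

As drawn, from left to right, this step is a cheletropic loss of sulfur dioxide from a 2,7-dihydrothiepine 1,1-dioxide to a hexa-1,3,5-triene whose middle double bond is cis along the chain.

Where exactly do these groups sit? S9 carries two oxygens and is bonded to two methylene carbons, C1 and C2. C1 is bonded to C7, the ring carbon that bears the methyl group. C2 is bonded to C4, the ring carbon that bears the propanoyl group, a ketone with an ethyl end. C4 is a carbon of the C5-C4 double bond, and C7 is a carbon of the C7-C8 double bond.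

What is each molecule? The reactant is one ring of seven atoms: six carbons and one sulfur. The product side holds two molecules. One is an open-chain triene with a methylene end at C1 and another at C2. The other is sulfur dioxide, which is S9 with its two oxygens.

Which bonds are gone? Two bonds break, C1-S9 and C2-S9. No pair of atoms that was apart in the reactant becomes bonded.

Which bonds of the carbon chain change as drawn? C1-C7 rises to a double bond, and so does C4-C2. C8-C5 rises to a double bond at the middle of the chain. C7-C8 drops to a single bond, and so does C5-C4.

Each reaction energy is the difference between the separate, relaxed molecules of the two sides: what the product side has, less what the reactant side has; in this class one molecule becomes two; energies, geometries and harmonic frequencies alike come from B3LYP-D3(BJ)/def2-SVP, gas phase; 298.15 K, every species an ideal gas at 1 atm.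

The correction of this step is -19.0 kcal/mol: its reaction energy is 23.1 kcal/mol in electronic energy and 4.1 kcal/mol in free energy.

The entropy term alone comes to -16.0 kcal/mol: two molecules move and turn freely where one did, and what was vibration is now free motion; beside the entropy term stands -3.0 kcal/mol of zero-point energy and thermal enthalpy.

Over 8,144 computed steps of every class in which one molecule becomes two (up to 24 non-hydrogen atoms), the corrections centre on a median of -15.1 kcal/mol, with four in five between -17.1 kcal/mol and -13.3 kcal/mol; for a step whose class is not counted, that gives: electronic reaction energy less 15.1 kcal/mol, margin 2.0 kcal/mol. The margin is too narrow for some kinds of splitting, though, which take off about 18 kcal/mol.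

In this one class 137 steps are counted: median correction -18.0 kcal/mol, four fifths of them between -18.7 kcal/mol and -17.6 kcal/mol; this step lies under that range.

With the class known, take 18.0 kcal/mol off a further step's electronic reaction energy to get the one in free energy, with a margin of 0.7 kcal/mol, as far as that range reaches from the median; the two margins come from how far the corrections scatter; the error of the level itself is in neither.

Here the rule by the count of molecules yields 8.0 kcal/mol and the calculation 4.1 kcal/mol: a gap of 3.9 kcal/mol, outside that rule's margin of 2.0 kcal/mol.

By the class's rule the estimate is 23.1 kcal/mol less 18.0 kcal/mol, or 5.1 kcal/mol: a gap of 1.0 kcal/mol to the computed 4.1 kcal/mol, outside that rule's margin of 0.7 kcal/mol; here the class's rule comes nearer.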